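In `CC(=O)c1ccc(/[CH:7]=[CH:9]/[CH2:5][N:4]=[N+:2]=[N-:3])cc1>>CC(=O)c1ccc([C@H:7]([CH:9]=[CH2:5])[N:3]=[N+:2]=[N-:4])cc1` the bond I have to make is N3-C7 and the bond I have to break is N4-C5. Nothing comes in and nothing leaves, so reactant and product are isomers.

As drawn, from left to right, this step is a [3,3]-sigmatropic shift of an allylic azide (Winstein rearrangement).

The reactant is an aryl ketone with an allylic azide side chain. The acetyl group and the side chain stand para to each other on the benzene ring, and the acetyl group stays untouched through the step. The side chain starts at C7, which carries one hydrogen and the ring. C7 is double-bonded to C9, drawn trans, and C9 carries one hydrogen and C5. C5 is a methylene carbon, and it holds the azide through N4. From there the azide runs N4, N2, N3, with the formal positive charge on N2 and the formal negative charge on N3.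

Written as one line, the atoms that matter run N3, N2, N4, C5, C9, C7, a chain of six atoms. The two ends of that chain, N3 and C7, join in the new bond N3-C7. The bond in the middle of the chain, N4-C5, breaks. On the carbon side, C5-C9 rises to a double bond and C9-C7 drops to a single bond. C5 ends up as the terminal methylene of a vinyl group.

The azide is drawn alike on both sides: three nitrogens in a row, with N2 in the centre holding the positive charge and double bonds to both neighbours. What swaps is its ends. N3 is now the nitrogen on carbon, and N4 is the free end with the formal negative charge.

In the product, C7 bears four different groups: a hydrogen, the aryl ring with its acetyl group, the vinyl group, and the azide through N3. That makes C7 a stereocentre, drawn as a single enantiomer, and the reactant has none. Beyond the azide, the aryl ring on C7 is the only group on the reacting atoms, and C5 and C9 carry hydrogens alone.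

Energies are electronic, at B3LYP-D3(BJ)/def2-SVP in the gas phase, counted from the minimum at the reactant end of the path; how far a bond has come means the share made of its change in Wiberg bond order between the path's two ends. The step has a barrier of 25.7 kcal/mol and a reaction energy of +4.4 kcal/mol. The saddle point has N3-C7 at 2.13 Å (bond order 0.34) and N4-C5 at 2.24 Å (bond order 0.28). The 47 steps of its class, computed alike, have a median of 53% for how far the two forming and breaking bonds have come at the saddle point, and eight of ten lie between 50% and 54%; here it is 54% on the mean: this step lies at the upper edge of that span, within a point of its end. These steps split at their median reaction energy, +3.7 kcal/mol: the less uphill half has its saddle points at a median of 50%, the other half at 54%: in this class the bonds have come less far at the saddle points of the less uphill steps; this step is of the more uphill half. Over 154 classes computed alike the classes' saddle points lie at a median of 26% in the most downhill third of the classes, by their median reaction energies (-108.0 kcal/mol to -35.0 kcal/mol), of 39% in the middle third and of 51% in the third at the uphill end (-10.0 kcal/mol to +38.3 kcal/mol); this step's class, at +3.7 kcal/mol, stands in the last third; for related steps textbooks know this direction, the more downhill the earlier the saddle point, as the Hammond postulate. Of every 100 steps of this step's class 0 have the bond in N3-C7's place further along at the saddle point, 94 the one in N4-C5's place, and in 6 the two are level or no call can be made; in this step N4-C5 is the further along. Within 3 points of the median of this step's class: there lie eight of ten or more of its steps, and so much a next step of the class has to allow for; less far the less uphill that next step is.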